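At the reactant end of the path stands one open chain, so I walk along it atom by atom, the way I check a drawing before ordering anything. The reaction as drawn is `N/[C:4](=[CH:6]\O)[NH:2][CH2:3][CH2:5]N>>N/[C:4]([C@@H:6](O)[CH2:5]N)=[NH+:2]/[CH2-:3]`. On the left, C4 carries an amino group and a double bond to C6, and C6 carries a hydroxyl group. C4 is also joined to N2, and N2 leads through C3 to C5, which ends the chain with a second amino group. The left side has no formal charges. On the right, C5 with its amino group sits on C6, and C3 remains on N2 as a methylene end. That drawing has two formal charges, a plus on N2 and a minus on C3, and they cancel. C6 now carries four different groups, and the drawing gives it a fixed handedness. Count the atoms on both sides and they are the same; every hydrogen stays on the atom it started on, so only the skeleton is reshuffled. So C5-C6 is the new bond, C3-C5 is lost, C4-C6 drops to a single bond, and N2-C4 rises to a double bond.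

What I want to know from here is plain: where the top of the climb sits and what it costs. The path has a single stage. What follows is electronic energy at B3LYP-D3(BJ)/def2-SVP in the gas phase wherever nothing else is named, with each barrier counted from the minimum at the reactant end of the path. By bond order is meant the Wiberg bond order in the IAO basis.

Take C5 and its two bonds, C3-C5 and C5-C6: 25% into the stretch of the path in which the bonds change, the electronic energy at B3LYP-D3(BJ)/def2-SVP in the gas phase stands at 48.4 kcal/mol above the minimum at the reactant end of the path; C5-C6 is 2.71 Å long (bond order 0.05), C3-C5 is 2.14 Å long (0.73). Where does the transition state lie? The transition state lies at 64% of the stretch of the path in which the bonds change. How high is the top of the path? The calculation finds a barrier of 69.3 kcal/mol in electronic energy above the minimum at the reactant end of the path at B3LYP-D3(BJ)/def2-SVP in the gas phase. Right beside it stands a barrier of 78.8 kcal/mol in electronic energy above the minimum at the reactant end of the path at ωB97M-V/def2-TZVP//B3LYP-D3(BJ)/def2-SVP in the gas phase. How much of the change in C3-C5 and C5-C6 has been made at that point? The two forming and breaking bonds have made 52% of their change in bond order at the transition state, on average: by that measure (under 40% early, over 60% late) it is central; where it lies on the way, in per cent of the stretch, is another measure.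

Past the top, the bonds to read again are C5-C6 and C3-C5: 99% into the stretch of the path in which the bonds change, the electronic energy at B3LYP-D3(BJ)/def2-SVP in the gas phase stands at 43.9 kcal/mol above the minimum at the reactant end of the path; C5-C6 is 1.73 Å long (bond order 0.86), C3-C5 is 2.85 Å long (0.04). The point at 99% of that stretch is not the path's end: its energy stands 15.2 kcal/mol above the minimum at the product end of the path. For the whole step, the calculation gives a reaction energy of 28.7 kcal/mol in electronic energy between the minima at the two ends of the path at B3LYP-D3(BJ)/def2-SVP in the gas phase.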